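`CS(=O)(=O)[N:9]=[N+:8]=[N-:1].O=[N+]([O-])[CH:7]=[CH2:2]`

One position varies here, the group on C7 of the alkene, and seven groups are tried there: nitro, methylseleno, cyclopropyl, acetoxy, formyl, methyl and methoxycarbonyl. What has to be known before any number can mean anything? The reaction itself, and here is one member as drawn: `CS(=O)(=O)[N:9]=[N+:8]=[N-:1].O=[N+]([O-])[CH:7]=[CH2:2]>>CS(=O)(=O)[N:9]1[N:8]=[N:1][C@H:7]([N+](=O)[O-])[CH2:2]1`.

The partner of every alkene is `CS(=O)(=O)[N:9]=[N+:8]=[N-:1]`, a chain of three nitrogens in which N9 carries the sulfonyl group, N8 stands in the middle and N1 is the terminal atom. The alkene of this member is `[CH2:2]=[CH:7][N+](=O)[O-]`, with C2 as its methylene end and C7 as the carbon that bears the nitro group. Two bonds form: N9-C2 and N1-C7. C2-C7 drops to a single bond, and N9-N8 drops to a single bond. No bond is drawn as breaking. At the transition state the reacting atoms form a ring of five atoms, in all seven members. The product, `CS(=O)(=O)[N:9]1[CH2:2][C@@H:7]([N+](=O)[O-])[N:1]=[N:8]1`, holds the ring N9, N8, N1, C7, C2.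

Where does the variation sit relative to all this? C2 bears two hydrogens in every alkene, and the varied group stands on its neighbour C7, one of the two carbons that take up a new bond. What differs is the atom that joins the group to C7. Formyl and methoxycarbonyl join through a carbonyl carbon, as in `C=CC=O` and `C=CC(=O)OC`. Methyl and cyclopropyl join through a saturated carbon, as in `C=CC` and `C=CC1CC1`. The nitro group joins through nitrogen, acetoxy through oxygen, as in `C=COC(C)=O`, and methylseleno through selenium, as in `C=C[Se]C`.

A drawing holds atoms and bonds; a height has to come from the calculation. How high is the climb for each group, and what has to be fixed before that question has an answer? The convention, to begin with: the setting, unless another is named: electronic energy, ωB97M-V/def2-TZVP//B3LYP-D3(BJ)/def2-SVP, the gas phase, with a barrier measured from the separated molecules.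

Take a pair with nitrogen and selenium on C7: the barrier in electronic energy above the separated molecules at ωB97M-V/def2-TZVP//B3LYP-D3(BJ)/def2-SVP in the gas phase for the nitro member, 16.8 kcal/mol, is lower than that for the methylseleno member, 20.5 kcal/mol. Next, a saturated carbon against a carbonyl carbon: the barrier in electronic energy above the separated molecules at ωB97M-V/def2-TZVP//B3LYP-D3(BJ)/def2-SVP in the gas phase for the methyl member, 19.4 kcal/mol, is higher than that for the methoxycarbonyl member, 15.6 kcal/mol. The second saturated carbon and the oxygen stand side by side: the barrier in electronic energy above the separated molecules at ωB97M-V/def2-TZVP//B3LYP-D3(BJ)/def2-SVP in the gas phase for the cyclopropyl member, 19.9 kcal/mol, is lower than that for the acetoxy member, 21.1 kcal/mol. The remaining carbonyl group comes out with a 16.6 kcal/mol barrier in electronic energy above the separated molecules at ωB97M-V/def2-TZVP//B3LYP-D3(BJ)/def2-SVP in the gas phase for the formyl member. Over all seven, the calculation spans a range of 5.5 kcal/mol between the lowest and the highest value of the barrier in electronic energy above the separated molecules at ωB97M-V/def2-TZVP//B3LYP-D3(BJ)/def2-SVP in the gas phase in the series.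

Heights alone leave the structures of the saddle points open. Where on the path do these saddle points lie? The transition state is early in all seven members. Before anyone speaks of how far a bond has come, the measure needs naming: bond orders are Wiberg bond orders in the IAO basis, at B3LYP-D3(BJ)/def2-SVP. How far have the new bonds come, then, with a carbonyl carbon and with a saturated carbon on C7? On average the two forming bonds stand at 37% of their change in bond order at the transition state of the formyl member, and on average the two forming bonds stand at 35% of their change in bond order at the transition state of the methyl member.

A mean can hide two unequal bonds, and the sceptic asks about each. With oxygen and with selenium on C7, do the two keep pace? At the transition state of the acetoxy member, N1-C7 and N9-C2 are about equally far along, and N9-C2 and N1-C7 are about equally far along at the transition state of the methylseleno member. For the two carbonyl groups, the optimised structures give a synchronicity of 0.81 at the transition state of the formyl member and a synchronicity of 0.88 at the transition state of the methoxycarbonyl member.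

That leaves the distances themselves, one bond at a time, beginning with the bond that reaches the carbon bearing the group. In rising order of the length of N1-C7 at the transition state: the methyl member, 2.15 Å, and the acetoxy member, 2.16 Å, and the cyclopropyl member, 2.17 Å, and the methylseleno member, 2.18 Å, about the same; the nitro member, 2.24 Å, and the methoxycarbonyl member, 2.25 Å, about the same; the formyl member, 2.30 Å. Does this distance go along with the barrier?

Among the seven members, in every pair that differs in both, the lower barrier in electronic energy above the separated molecules at ωB97M-V/def2-TZVP//B3LYP-D3(BJ)/def2-SVP in the gas phase goes with the longer N1-C7 distance at the transition state; in four further pairs the barrier differs though that distance does not.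

Now to N9-C2, the bond that joins the methylene end to the sulfonyl-bearing nitrogen. With a carbonyl carbon or nitrogen on C7 the optimised structures have N9-C2 at 1.99 Å at the transition state of the formyl member, N9-C2 at 2.03 Å at the transition state of the methoxycarbonyl member and N9-C2 at 2.01 Å at the transition state of the nitro member. With selenium and oxygen there come N9-C2 at 2.11 Å at the transition state of the methylseleno member and N9-C2 at 2.12 Å at the transition state of the acetoxy member. With a saturated carbon there come N9-C2 at 2.15 Å at the transition state of the cyclopropyl member and N9-C2 at 2.18 Å at the transition state of the methyl member. Does this second distance go along with the barrier?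

Among the seven members, in twelve of the fourteen pairs that differ in both, the lower barrier in electronic energy above the separated molecules at ωB97M-V/def2-TZVP//B3LYP-D3(BJ)/def2-SVP in the gas phase goes with the shorter N9-C2 distance at the transition state, in the other two with the longer; in two further pairs the barrier differs though that distance does not.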